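Which bonds change in the step `CCC(=O)[N-:7][N+:2](C)=[CH2:9].CS[C:4]#[CH:3]>>CCC(=O)[N:7]1[N:2](C)[CH2:9][C:4](SC)=[CH:3]1`, and how high is its barrier? In `[CH2:9]=[N+:2](C)[N-:7]C(=O)CC` the nitrogen N7 carries a formal negative charge and a propanoyl group, and it is bonded to N2. N2 carries a formal positive charge and a methyl group, and it is double-bonded to C9, a methylene end. In `[CH:3]#[C:4]SC` the triple bond joins C3, a terminal carbon with one hydrogen, to C4, which carries a methylthio group through its sulfur. The step drawn here, read from left to right, is a 1,3-dipolar cycloaddition of an azomethine imine to an alkyne. Two bonds form, C9-C4 and N7-C3. C9-N2 drops to a single bond, and C4-C3, a triple bond in the alkyne, is drawn as a double bond in the product. The product `CCC(=O)[N:7]1[CH:3]=[C:4](SC)[CH2:9][N:2]1C` has a new five-membered ring of N7, N2, C9, C4 and C3, and neither nitrogen bears a formal charge any more. C3 now bears N7 beside its hydrogen, and C4 bears C9 beside the methylthio group. Electronic energies in the gas phase, barriers from the separated molecules; both levels on geometries from B3LYP-D3(BJ)/def2-SVP. This step's barrier reads 5.3 kcal/mol at B3LYP-D3(BJ)/def2-SVP and 9.9 kcal/mol at ωB97M-V/def2-TZVP, a move by +4.6 kcal/mol. The median move among 392 steps of its class computed alike is +5.2 kcal/mol; between +4.0 kcal/mol and +6.7 kcal/mol fall eight of ten moves: this step lies inside that span. On a next step computed alike the B3LYP-D3(BJ)/def2-SVP barrier and the class's median together estimate the barrier that ωB97M-V/def2-TZVP would give, allowance 1.5 kcal/mol: it held in eight of ten or more of these steps. With no median added, this step's two barriers, 5.3 kcal/mol and 9.9 kcal/mol, are 4.6 kcal/mol apart; with the median added the sum reads 10.5 kcal/mol and misses by 0.6 kcal/mol: within the allowance. The 392 steps counted include this step.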